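`c1cc([C:2]2=[CH:4][C@@H:5]3O[C@H:6]2[CH:3]=[CH:8]3)co1`

A: Begin with the drawn reactant. C2 carries a furan ring and is doubly bonded to C4, which bears one hydrogen and is joined to C5. C5 and C6 are the two bridgehead carbons, each with one hydrogen, and an oxygen bridges them. C6 is bonded to C2 and to C3. C3 is doubly bonded to C8, which is joined to C5, and each of these two carbons bears one hydrogen.

B: Write the step out, then.

A: The step as drawn is `c1cc([C:2]2=[CH:4][C@@H:5]3O[C@H:6]2[CH:3]=[CH:8]3)co1>>[CH:8]#[CH:3].c1cc(-[c:2]2[cH:6]o[cH:5][cH:4]2)co1`.

B: Which bonds have to change?

A: Two bonds break: C6-C3 and C5-C8. C3 and C8 leave as the alkyne, with C8-C3 as its triple bond. In the remaining ring, C6-C2 rises to a double bond, C4-C5 rises to a double bond, and C2-C4 drops to a single bond. As drawn, from left to right, this step is a retro-Diels-Alder loss of an alkyne from a 7-oxanorbornadiene to a furan.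

B: How high is the saddle point, where do the products lie, and how far do those numbers differ from level to level?

A: The saddle point and the minima on both sides were optimised at B3LYP-D3(BJ)/def2-SVP in gas phase, and every other level is a single point on those geometries. Unless something else is named, an energy here is an electronic energy at B3LYP-D3(BJ)/def2-SVP in the gas phase, and a barrier is counted from the reactant at its lowest located minimum. For this step the calculation yields a barrier in electronic energy above the reactant at its lowest located minimum at B3LYP-D3(BJ)/def2-SVP in the gas phase that comes to 38.1 kcal/mol. Between its two sides stands a reaction energy of 15.8 kcal/mol in electronic energy between the separate, relaxed molecules of the two sides at B3LYP-D3(BJ)/def2-SVP in the gas phase.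

B: What does the next level give for the step?

A: The saddle point stands at a barrier in electronic energy above the reactant at its lowest located minimum at B3LYP/def2-SVP//B3LYP-D3(BJ)/def2-SVP in the gas phase that comes to 38.3 kcal/mol. Between the two sides stands a reaction energy of 10.3 kcal/mol in electronic energy between the separate, relaxed molecules of the two sides at B3LYP/def2-SVP//B3LYP-D3(BJ)/def2-SVP in the gas phase. Set against B3LYP-D3(BJ)/def2-SVP, B3LYP/def2-SVP//B3LYP-D3(BJ)/def2-SVP moves the barrier, counted from the reactant at its lowest located minimum, by 0.2 kcal/mol, which counts as about the same, both in electronic energy in the gas phase.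

B: And B3LYP/6-31G(d)?

A: Here the step has a barrier in electronic energy above the reactant at its lowest located minimum at B3LYP/6-31G(d)//B3LYP-D3(BJ)/def2-SVP in the gas phase that comes to 40.3 kcal/mol. Its two sides are separated by a reaction energy of 13.7 kcal/mol in electronic energy between the separate, relaxed molecules of the two sides at B3LYP/6-31G(d)//B3LYP-D3(BJ)/def2-SVP in the gas phase. Set against B3LYP-D3(BJ)/def2-SVP, B3LYP/6-31G(d)//B3LYP-D3(BJ)/def2-SVP raises the barrier, counted from the reactant at its lowest located minimum, by 2.3 kcal/mol, both in electronic energy in the gas phase.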